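`Cc1ccc([C:8]2=[CH:5][O:1][C:6]2(C)C)cc1>>Cc1ccc([C:8]([CH:5]=[O:1])=[C:6](C)C)cc1`

`C[C:6]1(C)[O:1][CH:5]=[C:8]1C(=O)C(F)(F)F>>C[C:6](C)=[C:8](C(=O)C(F)(F)F)[CH:5]=[O:1]`

The pair shown is made of two reactions of a single class: from left to right as drawn, a four-electron ring opening of a 2H-oxete each time.

The single change between the two structures is the group on C8: the 4-methylphenyl member carries a 4-methylphenyl group there, and the trifluoroacetyl member carries a trifluoroacetyl group. The left-hand side of each reaction is a four-membered ring of one oxygen and three carbons. In that ring, O1 is bonded to C5 and C6, C5 is doubly bonded to C8, and C8 is bonded to C6, which bears two methyl groups. The right-hand side of each reaction is an open chain with an aldehyde group at C5 and a carbon-carbon double bond between C8 and C6. For both members, the O1-C6 bond breaks, and the ring is gone. O1-C5 rises to a double bond. C8-C6 rises to a double bond. C5-C8 drops to a single bond. On each side, the changed group stands directly on C8, the atom shared by C5-C8 and C8-C6. In the 4-methylphenyl member, C8 is bonded to a carbon of the six-membered ring. In the trifluoroacetyl member, C8 is bonded to the carbonyl carbon, and the three fluorine atoms lie two carbons away from C8.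

A reaction energy is, for both members, the difference between the reactant and the product, each at its lowest located minimum, left-hand side subtracted from right-hand side; neither kind of energy has structures of its own: structures and harmonic frequencies are those of B3LYP-D3(BJ)/def2-SVP; the four reaction energies are computed at B3LYP-D3(BJ)/def2-SVP for the gas phase; a difference of 1.0 kcal/mol or less is too close to call; above that, the lower reaction energy is the more negative or less positive one; a molecule's zero-point-corrected energy takes in, beside the electronic energy, the energy that its harmonic vibrations keep at absolute zero.

The 4-methylphenyl member's reaction energy in electronic energy amounts to -19.3 kcal/mol, the trifluoroacetyl member's to -13.3 kcal/mol; the two differ by 6.0 kcal/mol, with the 4-methylphenyl member the lower.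

For the reaction energy in the zero-point-corrected energy the calculation returns -20.1 kcal/mol for the 4-methylphenyl member and -14.2 kcal/mol for the trifluoroacetyl member; the two differ by 5.9 kcal/mol, with the 4-methylphenyl member the lower.

On paper, the trifluoroacetyl member's reaction forwards and the 4-methylphenyl member's backwards add up to an exchange, whose energy is the trifluoroacetyl member's reaction energy less the 4-methylphenyl member's.

On going from electronic energy to the zero-point-corrected energy the reaction energy of the 4-methylphenyl member shifts by -0.8 kcal/mol, the one of the trifluoroacetyl member by -0.9 kcal/mol; the difference between the two changes by 0.1 kcal/mol, from +6.0 kcal/mol to +5.9 kcal/mol.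

From 264 reactions of this class 368 pairs were formed and counted: by size, reaction energies shift by 0.5 kcal/mol in the median and differences change by 0.1 kcal/mol; eight in ten differences change by no more than 0.3 kcal/mol; of 303 pairs with a lower member in electronic energy, that member is still the lower in the zero-point-corrected energy in 298, the other one in none, and the call is too close in 5; that count includes this pair.

In the case of one more pair from this class, the difference in electronic energy is kept as the estimate in the zero-point-corrected energy, with 0.3 kcal/mol either way covering eight cases out of ten; the lower member stays the lower in 298 of 303 pairs that can be ranked; one reaction energy alone shifts by 0.5 kcal/mol in the median, at least double the 0.1 kcal/mol of a difference; agreement between the two settings is counted; the accuracy of the harmonic treatment is a separate matter.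

Held against that rule, this pair's difference changes by 0.1 kcal/mol, within the rule's 0.3 kcal/mol; the 4-methylphenyl member stays the lower member, in electronic energy and in the zero-point-corrected energy.

How often such an estimate holds was counted on some computed cases of the class; for further cases it may hold less often.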